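In `F[C:2]([CH:8]=[CH2:1])=[CH2:4].CC/[CH:7]=[N:6]/C>>CC[C@@H:7]1[CH2:1][CH:8]=[C:2](F)[CH2:4][N:6]1C`, two bonds form, C1-C7 and C4-N6, and a six-membered ring closes. Within that ring C7-N6 drops to a single bond, as do C1-C8 and C2-C4, while C8-C2 rises to a double bond. This reaction carries a fluoro group on C2; its counterpart, the methyl member, starts from the diene `[CH2:1]=[CH:8][C:2](=[CH2:4])C`, with a methyl group at that position. Nothing else differs between the two reactions. C2 receives neither of the two new bonds, yet it is directly bonded to C4, one end of C4-N6. How high is the barrier with each group? Does the exchange on C2 reach C4-N6 next door, or C1-C7 at the other end of the diene, and does it alter how evenly the two new bonds progress?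

Unless the sentence names something else, read every energy as electronic energy at ωB97M-V/def2-TZVP on geometries from B3LYP-D3(BJ)/def2-SVP in the gas phase and every barrier as measured from the separated molecules. The members are compared by their endo transition states, and the exo ones are left out. Going from the methyl member to the fluoro member raises the barrier in electronic energy above the separated molecules at ωB97M-V/def2-TZVP//B3LYP-D3(BJ)/def2-SVP in the gas phase by 1.2 kcal/mol, from 29.2 kcal/mol to 30.4 kcal/mol.

The transition states come next. By bond order is meant the Wiberg bond order in the IAO basis, by charge the IAO charge, at B3LYP-D3(BJ)/def2-SVP. Start with the bond beside the substituted carbon, C4-N6, and with the atoms C1, C7 and N6. The two members are about the same in the C4-N6 distance, the charge on C1, the charge on C7 and the charge on N6, all at the transition state. What charge sits on C4, the atom bonded directly to C2? The charge on C4 at the transition state of the fluoro member, -0.23 e, is more negative than that at the transition state of the methyl member, -0.20 e. How long is the other new bond? The calculation places C1-C7 at 2.17 Å at the transition state of the fluoro member and C1-C7 at 2.20 Å at the transition state of the methyl member. Do the two new bonds progress evenly within each member? At the transition state of the fluoro member, C4-N6 and C1-C7 are about equally far along, and C4-N6 and C1-C7 are about equally far along at the transition state of the methyl member. Where does each saddle point lie on the way from the separated molecules to the ring? The transition state of the fluoro member is central, while the transition state of the methyl member is early.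

The step ends in the ring products, `CC[C@@H]1CC=C(F)CN1C` for the fluoro member and `CC[C@@H]1CC=C(C)CN1C` for the methyl member. The reaction energy in electronic energy between the separate, relaxed molecules of the two sides at ωB97M-V/def2-TZVP//B3LYP-D3(BJ)/def2-SVP in the gas phase for the methyl member, -32.3 kcal/mol, and that for the fluoro member, -31.7 kcal/mol, are about the same. Finally, the method of the geometry optimisation supplies its own barriers: the barrier in electronic energy above the separated molecules at B3LYP-D3(BJ)/def2-SVP in the gas phase for the methyl member, 22.9 kcal/mol, is lower than that for the fluoro member, 24.2 kcal/mol.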